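`[cH:9]1[cH:5][n:2][n:4][cH:6][n:11]1.C[C:10](C)=[CH:1]C=O`

Which bonds have to be made, and which have to change, among C5, C6, C1, C10 and their neighbours can be read from the reaction as drawn: `[cH:9]1[cH:5][n:2][n:4][cH:6][n:11]1.C[C:10](C)=[CH:1]C=O>>C[C:10]1(C)[C@@H:5]2[CH:9]=[N:11][C@@H:6]([N:4]=[N:2]2)[C@H:1]1C=O`.

The step drawn here, read from left to right, is a Diels-Alder reaction of an azine with an alkene.

What are the two molecules? The one on the left, `[cH:9]1[cH:5][n:2][n:4][cH:6][n:11]1`, is a six-membered ring of three carbon and three nitrogen atoms. Its ring runs C9, C5, N2, N4, C6, N11 and back to C9. N2 and N4 are neighbours, while N11 stands alone between C6 and C9. Each of the three ring carbons carries one hydrogen. The other molecule, `C[C:10](C)=[CH:1]C=O`, is an open chain with its carbon-carbon double bond between C10 and C1.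

What sits at the atoms that react? In the ring these are C5 and C6, kept apart by N2 and N4 on one side and by C9 and N11 on the other. C5 has N2 and C9 as ring neighbours; C6 has two nitrogen neighbours, N4 and N11. On the chain, C10 carries two methyl groups, and C1 carries one hydrogen and a formyl group.

Which bonds form? Two do. C5-C10 forms, joining a ring carbon to the carbon with the two methyl groups. C6-C1 forms, joining the other ring carbon to the carbon with the formyl group. No bond breaks as drawn.

What becomes of the bonds already there? C10-C1 drops to a single bond. In the ring, C5-N2, N4-C6, C9-C5 and C6-N11 each drop to a single bond, N2-N4 rises to a double bond, and C9-N11 rises to a double bond. None of the bonds to the methyl groups or within the formyl group stands among those that change.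

What is the product? It is `C[C:10]1(C)[C@@H:5]2[CH:9]=[N:11][C@@H:6]([N:4]=[N:2]2)[C@H:1]1C=O`, a cage with C5 and C6 as its bridgeheads. Three bridges of two atoms each join them: N2 and N4, C9 and N11, and C10 and C1. Any two bridges, with the bridgeheads, make a six-membered ring. The two methyl groups stay on C10, and the formyl group stays on C1.

How far have the two forming bonds come at the saddle point of this step, and where does that stand among steps of its class?

How far a bond has come means the share that it has made of its change in Wiberg bond order between the path's two ends; energies are electronic, at B3LYP-D3(BJ)/def2-SVP, in the gas phase, counted from the complex of the two partners. 26.4 kcal/mol up to the saddle point, +0.8 kcal/mol from end to end of the path. The saddle point has C5-C10 at 2.12 Å (bond order 0.42) and C6-C1 at 2.08 Å (bond order 0.42). The 210 steps of its class, computed alike, have a median of 42% for how far the two forming bonds have come at the saddle point, and eight of ten lie between 39% and 44%; here it is 45% on the mean: this step lies at the upper edge of that span. These steps split at their median reaction energy, -7.0 kcal/mol: the more downhill half has its saddle points at a median of 41%, the other half at 43%: in this class the bonds have come less far at the saddle points of the more downhill steps; this step is of the less downhill half. Three classes, computed alike and ordered by their median reaction energies, each with that median and, behind it, the median of how far the bonds have come at its saddle points: 46 steps of the kind a 1,3-dipolar cycloaddition of a nitrile ylide to an alkyne: -91.5 kcal/mol, 16%; 43 steps of the kind a retro-Diels-Alder loss of an alkene from a bicyclooctadiene to an arene: -10.3 kcal/mol, 50%; this step's own class, 210 steps: -7.0 kcal/mol, 42%. For steps of this kind the more reliable ωB97M-V/def2-TZVP puts the reaction energy about 6 kcal/mol lower than B3LYP-D3(BJ)/def2-SVP does, which would make it about -5 kcal/mol for this step. In electronic energy the step is therefore downhill, not uphill. At ωB97M-V/def2-TZVP the median reaction energy for this step's class would be about -13 kcal/mol in place of -7.0 kcal/mol. At ωB97M-V/def2-TZVP the median reaction energy for the retro-Diels-Alder loss of an alkene from a bicyclooctadiene to an arene would be about -5 kcal/mol in place of -10.3 kcal/mol.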